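`CC(C)/[N:1]=[CH:3]/[O:4][C:8](C)=O>>CC(C)[N:1]([C:8](C)=O)[CH:3]=[O:4]`

`C[C:8](=O)[O:4]/[CH:3]=[N:1]/c1ccccc1Cl>>C[C:8](=O)[N:1](c1ccccc1Cl)[CH:3]=[O:4]`

The two reactions shown share their class: either one, taken from left to right as drawn, is a Mumm rearrangement.

Both reactions share the same skeleton, and each has one molecule on the left-hand side and one on the right-hand side. On the left, an acetyl group is bonded through its carbonyl carbon C8 to O4, O4 is bonded to C3, a carbon that carries one hydrogen, and C3 is double-bonded to N1. On the right, N1 holds three groups: the acetyl group through C8, a formyl group made up of C3 and O4, and the group that varies. Reading across the arrow, N1-C8 is a new bond and O4-C8 is lost. C3-O4 rises to a double bond, and C3-N1 drops to a single bond. These changes are the same for the isopropyl member and the 2-chlorophenyl member. The one group changed between them is the group on N1: an isopropyl group in the isopropyl member, a 2-chlorophenyl group in the 2-chlorophenyl member. On both sides of each reaction this group sits directly on N1, an atom whose bonds change. In the isopropyl member, N1 is bonded to the carbon carrying the two methyl groups. In the 2-chlorophenyl member, N1 is bonded to a ring carbon, and the chlorine stands on the ring carbon next to that one.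

Neither the level nor the medium changes: each number is a reaction energy at B3LYP-D3(BJ)/def2-SVP in the gas phase; either member's reaction energy is a difference between the reactant and the product, each at its lowest located minimum: right-hand side less left-hand side; lower means further towards the negative; at 1.0 kcal/mol or less apart, two reaction energies are too close to call; the same structures, optimised at B3LYP-D3(BJ)/def2-SVP, are used for both kinds of energy, and the harmonic frequencies come from that level; each free energy is that of ideal gases at 1 atm and 298.15 K.

The isopropyl member's reaction energy in electronic energy amounts to -16.6 kcal/mol, the 2-chlorophenyl member's to -18.3 kcal/mol; the 2-chlorophenyl member's reaction energy is the lower of the two, by 1.7 kcal/mol.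

The isopropyl member has a reaction energy of -14.5 kcal/mol in free energy, the 2-chlorophenyl member one of -17.4 kcal/mol; the two differ by 2.9 kcal/mol, with the 2-chlorophenyl member the lower.

The difference, the 2-chlorophenyl member's reaction energy less the isopropyl member's, is what a formal exchange would cost or give: the 2-chlorophenyl member's reaction forwards together with the isopropyl member's backwards.

The isopropyl member's reaction energy shifts by +2.1 kcal/mol between electronic energy and free energy; the 2-chlorophenyl member's shifts by +0.9 kcal/mol; the difference reads -1.7 kcal/mol in electronic energy and -2.9 kcal/mol in free energy and so changes by 1.2 kcal/mol.

Within the class (136 counted pairs from 109 reactions), by size, reaction energies shift by 1.6 kcal/mol in the median and differences change by 0.6 kcal/mol; eight in ten differences change by no more than 1.0 kcal/mol; for the 96 pairs that can be ranked in electronic energy, the ranking in free energy is the same in 91, reversed in none and too close to call in 5; this pair was itself counted.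

For one more pair from the class, estimate the difference in free energy by the one in electronic energy; eight times out of ten the two lie within 1.0 kcal/mol; in 91 of the 96 ranked pairs the lower member stays the same; one reaction energy alone shifts by 1.6 kcal/mol in the median, at least double the 0.6 kcal/mol of a difference; whether the harmonic treatment is right in itself, these counts do not say.

This pair: a change of 1.2 kcal/mol in the difference, outside the 1.0 kcal/mol that covers eight pairs in ten; and the 2-chlorophenyl member keeps the lower reaction energy from electronic energy to free energy.

How often such an estimate holds was counted on some computed cases of the class; for further cases it may hold less often.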